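A: Start at the reactant end of the path, with the reaction written out: `Cc1cc[c:2]([N:6]=[N+:4]=[N-:3])[n:8]c1>>Cc1cc[c:2]2[n:6][n:4][n:3][n:8]2c1`.

A: The step drawn here, read from left to right, is an azide-tetrazole ring closure.

B: Read me the reactant atom by atom.

A: It has a six-membered ring with one ring nitrogen, N8. Next to N8 stands C2, which carries the azide group through N6. The chain runs N6, N4, N3, with a positive formal charge on N4 and a negative formal charge on N3. A methyl group stands on the ring carbon across from C2.

B: Which atoms are bonded at this end of the path?

A: N3 is the terminal atom of the chain and is bonded to N4 alone. N8 has two neighbours, C2 and a ring carbon bearing hydrogen. N3 and N8 share no bond.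

B: What has to change on the way to the other side?

A: N8-N3 forms, and that is the one new bond. The product, `Cc1cc[c:2]2[n:6][n:4][n:3][n:8]2c1`, carries a five-membered ring fused to the six-membered one. Around the new ring the atoms run C2, N6, N4, N3, N8. N8 now has three neighbours and belongs to both rings, as does C2. The product as drawn carries no formal charges.

B: Which other bonds are involved?

A: Two. By bond order is meant the Wiberg bond order in the IAO basis. As drawn in the reactant, C2-N6 is a single bond and N4-N3 a double bond. By the computed bond orders, the order of C2-N6 goes up and the order of N4-N3 goes down. The methyl group and the four remaining ring carbons hold none of the bonds that change.

B: Then here are the open questions. How high is the barrier? Where along the path does the transition state lie? How many stages does the path have? And where does the product end stand against the reactant end?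

A: Let us take them along the path. What follows is electronic energy at B3LYP-D3(BJ)/def2-SVP in the gas phase wherever nothing else is named, with each barrier counted from the minimum at the reactant end of the path.

B: What is there to look at on the climb?

A: The gap between N3 and N8, the two atoms of the new bond. In the calculation, at 27% of the stretch of the path in which the bonds change the electronic energy at B3LYP-D3(BJ)/def2-SVP in the gas phase is 18.8 kcal/mol above the minimum at the reactant end of the path, with N8-N3 at 2.20 Å (bond order 0.24).

B: Now the top of the climb. How high is it?

A: The saddle point carries a 20.3 kcal/mol barrier in electronic energy above the minimum at the reactant end of the path at B3LYP-D3(BJ)/def2-SVP in the gas phase, beside a 19.9 kcal/mol barrier in electronic energy above the minimum at the reactant end of the path at ωB97M-V/def2-TZVP//B3LYP-D3(BJ)/def2-SVP in the gas phase.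

B: And where does it lie?

A: The transition state lies at 47% of the stretch of the path in which the bonds change. Judged by how far the bond changes have come, the transition state is early.

B: At what point has the new bond come to the middle of its change?

A: N8-N3 is half changed at 60% of the stretch of the path in which the bonds change.

B: How is the path built, in how many stages?

A: The path has a single stage.

B: Now the far side of the barrier. What does N8-N3 look like there?

A: On the computed path, at 98% of the stretch of the path in which the bonds change the electronic energy at B3LYP-D3(BJ)/def2-SVP in the gas phase is 4.8 kcal/mol above the minimum at the reactant end of the path, with N8-N3 at 1.43 Å (bond order 1.11). At 98% of that stretch the path is not yet at its end: the energy there lies 4.1 kcal/mol above the minimum at the product end of the path. The step as a whole comes with a reaction energy of 0.7 kcal/mol in electronic energy between the minima at the two ends of the path at B3LYP-D3(BJ)/def2-SVP in the gas phase. B3LYP-D3(BJ)/def2-SVP puts this step's reaction energy too high: on the same geometries ωB97M-V/def2-TZVP gives -5.2 kcal/mol. In electronic energy the step is therefore downhill, not uphill.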